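`N#C/[CH:1]=[CH:8]/[CH:9]=[CH2:5].CC(=O)[C:4]#[CH:3]`

We begin at the board with the ring of six reacting atoms at the saddle point, C1, C8, C9, C5, C4 and C3, and with the reaction that contains them: `N#C/[CH:1]=[CH:8]/[CH:9]=[CH2:5].CC(=O)[C:4]#[CH:3]>>CC(=O)[C:4]1=[CH:3][C@H:1](C#N)[CH:8]=[CH:9][CH2:5]1`. As drawn, from left to right, this step is a Diels-Alder reaction with an alkyne as the dienophile. Turning an acyl group about its bond to the alkyne carbon can give more than one saddle point, and only one of them is given here, so its barrier is not shown to be the lowest; in a check of twelve reactions of ester and ketone alkynes (b3lyp-d3bj with def2-svp, three starts each, one group turned) two or three were found, the next about as high as the lowest on ten.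

Let us read the drawing slowly. The left-hand molecule is a chain of four carbons, C1, C8, C9 and C5, with double bonds C8-C1 and C5-C9. C1 carries the cyano group, and C5 is a methylene end. In the partner, C4 carries the acyl group, C3 carries a hydrogen, and C4-C3 is drawn as a triple bond.

Now we pair the ends. Two bonds form, C5-C4 and C1-C3. In the drawing, C8-C1 drops to a single bond, C5-C9 drops to a single bond, and C9-C8 rises to a double bond. C4-C3 is drawn double in the product `CC(=O)C1=C[C@H](C#N)C=CC1`, whose carbocycle has six members.

The saddle point and the minima on both sides are optimised at B3LYP-D3(BJ)/def2-SVP in gas phase. Each other level we take up is a single point on those geometries. How high is the barrier at each level, what is the reaction energy, and how far do the numbers differ from level to level?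

Unless the sentence names something else, read every energy as electronic energy at B3LYP-D3(BJ)/def2-SVP in the gas phase and every barrier as measured from the separated molecules. For the climb to the saddle point, the calculation gives a 12.9 kcal/mol barrier above the separated molecules, in electronic energy at B3LYP-D3(BJ)/def2-SVP in the gas phase. For the whole step, it finds a -64.4 kcal/mol reaction energy between the separate, relaxed molecules of the two sides, in electronic energy at B3LYP-D3(BJ)/def2-SVP in the gas phase.

Let us keep the functional and change the basis set. On those geometries, the climb now comes to a 12.2 kcal/mol barrier above the separated molecules, in electronic energy at B3LYP-D3(BJ)/6-31G(d)//B3LYP-D3(BJ)/def2-SVP in the gas phase. For the whole step, we now write down a -64.2 kcal/mol reaction energy between the separate, relaxed molecules of the two sides, in electronic energy at B3LYP-D3(BJ)/6-31G(d)//B3LYP-D3(BJ)/def2-SVP in the gas phase. From B3LYP-D3(BJ)/def2-SVP to B3LYP-D3(BJ)/6-31G(d)//B3LYP-D3(BJ)/def2-SVP the barrier, counted from the separated molecules, moves by 0.7 kcal/mol: the two values count as about the same; both barriers are in electronic energy in the gas phase.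

Next we return to the original basis set and change the functional. On the same geometries, we now have a 16.9 kcal/mol barrier above the separated molecules, in electronic energy at ωB97X-D/def2-SVP//B3LYP-D3(BJ)/def2-SVP in the gas phase. Its figure for the whole step is a -71.3 kcal/mol reaction energy between the separate, relaxed molecules of the two sides, in electronic energy at ωB97X-D/def2-SVP//B3LYP-D3(BJ)/def2-SVP in the gas phase. From B3LYP-D3(BJ)/def2-SVP to ωB97X-D/def2-SVP//B3LYP-D3(BJ)/def2-SVP the barrier, counted from the separated molecules, rises by 4.0 kcal/mol; both barriers are in electronic energy in the gas phase. Outside that comparison, ωB97M-V/def2-TZVP, which benchmarks usually find more accurate, gives this step a barrier of 18.1 kcal/mol and a reaction energy of -64.0 kcal/mol on the same geometries.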